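`C/[N:1]=[C:7](\c1cccc([N+](=O)[O-])c1)[N:3]=[N+:4]=[N-:6]>>C[n:1]1[c:7](-c2cccc([N+](=O)[O-])c2)[n:3][n:4][n:6]1`

`CC(C)(C)/[C:7](=[N:1]\C)[N:3]=[N+:4]=[N-:6]>>CC(C)(C)[c:7]1[n:1](C)[n:6][n:4][n:3]1`

One class holds both reactions shown: taken from left to right as drawn, either one is an azide-tetrazole ring closure.

The 3-nitrophenyl member and the tert-butyl member are built on one reacting chain of atoms, N1, C7, N3, N4 and N6, with a methyl group on N1. On the left-hand side of each reaction stands an open-chain molecule: N1 is double-bonded to C7, and C7 also carries an azide group, attached through N3, with N6 as its open end. That azide group bears a formal positive charge on N4 and a formal negative charge on N6. The right-hand side of each reaction is one neutral ring of five atoms, one carbon and four nitrogens. The new bond is N1-N6, which closes this ring and joins the two ends of the chain. No bond between labelled atoms is lost. Written with alternating bonds, the ring shows that N1-C7 and N3-N4 each drop to a single bond and C7-N3 rises to a double bond. The one group that is changed is the group on C7. In the 3-nitrophenyl member, one carbon of a benzene ring is joined to C7, and a nitro group stands on that ring in the meta position. In the tert-butyl member, C7 is joined to a carbon bearing three methyl groups. On both sides of each reaction the group stands directly on C7, an atom whose bonds change.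

Two reaction energies within 1.0 kcal/mol of each other are too close to call; otherwise the more negative one is named as the lower; the same structures, those optimised at B3LYP-D3(BJ)/def2-SVP, are used at both levels; one definition serves both members: right-hand side less left-hand side, taken between the reactant and the product, each at its lowest located minimum; what is compared throughout is the electronic reaction energy in the gas phase.

At B3LYP-D3(BJ)/def2-SVP, -18.1 kcal/mol is computed as the reaction energy of the 3-nitrophenyl member, -20.2 kcal/mol as that of the tert-butyl member; the difference comes to 2.1 kcal/mol, and the lower value belongs to the tert-butyl member.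

The 3-nitrophenyl member has a reaction energy of -16.5 kcal/mol at B3LYP-D3(BJ)/def2-TZVP, the tert-butyl member one of -19.2 kcal/mol: the tert-butyl member is lower in reaction energy by 2.7 kcal/mol.

The tert-butyl member's reaction energy less the 3-nitrophenyl member's equals the energy of an exchange on paper, in which the tert-butyl member's reaction runs forwards and the 3-nitrophenyl member's backwards.

Between B3LYP-D3(BJ)/def2-SVP and B3LYP-D3(BJ)/def2-TZVP the shifts in reaction energy are +1.6 kcal/mol for the 3-nitrophenyl member, +1.0 kcal/mol for the tert-butyl member: the difference goes from -2.1 kcal/mol to -2.7 kcal/mol, a change of 0.6 kcal/mol.

Within the class (447 counted pairs from 391 reactions), by size, reaction energies shift by 0.1 kcal/mol in the median and differences change by 0.1 kcal/mol; eight in ten differences change by no more than 0.3 kcal/mol; for the 162 pairs that can be ranked at B3LYP-D3(BJ)/def2-SVP, the ranking at B3LYP-D3(BJ)/def2-TZVP is the same in 153, reversed in none and too close to call in 9; this pair is one of the pairs counted for the class.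

If a pair is a new one of this class, the difference at B3LYP-D3(BJ)/def2-TZVP can be put equal to the one at B3LYP-D3(BJ)/def2-SVP, a rule that is off by 0.3 kcal/mol or less eight times out of ten; of the 162 ranked pairs the ranking survives in 153; here the difference is no steadier than a single reaction energy, whose median shift is 0.1 kcal/mol against 0.1 kcal/mol; whether either level is right in itself, these counts do not say.

Held against that rule, this pair's difference changes by 0.6 kcal/mol, outside the rule's 0.3 kcal/mol; the tert-butyl member stays the lower member, at B3LYP-D3(BJ)/def2-SVP and at B3LYP-D3(BJ)/def2-TZVP.

How often such an estimate holds was counted on some computed cases of the class; for further cases it may hold less often.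

On the same geometries the more reliable ωB97M-V/def2-TZVP gives reaction energies of -23.1 kcal/mol for the 3-nitrophenyl member and -26.8 kcal/mol for the tert-butyl member.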